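Which bonds change in the step `CS/[CH:5]=[CH:4]/[C:6](C)=[CH2:7].N#C[C:3]#[CH:9]>>CS[C@H:5]1[CH:4]=[C:6](C)[CH2:7][C:3](C#N)=[CH:9]1`, and how high is its barrier? A methylthio group sits on C5, which also carries one hydrogen and forms one end of the carbon chain C5, C4, C6, C7 of the diene `[CH2:7]=[C:6](C)/[CH:4]=[CH:5]/SC`. Its neighbour C4 carries one hydrogen, C6 carries a methyl group, and C7 is a methylene end. In this chain C4-C5 and C7-C6 are double bonds, joined through the single bond C6-C4. The partner `[CH:9]#[C:3]C#N` has a triple bond, C3-C9: a cyano group sits on C3, and C9 carries one hydrogen. The step drawn here, read from left to right, is a Diels-Alder reaction with an alkyne as the dienophile.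

Two bonds form and none breaks. C7-C3 forms between the methylene end of the diene and the alkyne carbon that bears the cyano group. C5-C9 forms between the diene carbon that bears the methylthio group and the alkyne carbon that bears the hydrogen. Within the diene chain, C4-C5 drops to a single bond, C7-C6 drops to a single bond, and C6-C4 rises to a double bond. C3-C9, a triple bond in the alkyne, is a double bond in `CS[C@H:5]1[CH:4]=[C:6](C)[CH2:7][C:3](C#N)=[CH:9]1`. That product has a new ring of six carbons, with its two double bonds at C6-C4 and C3-C9. C5 is now a stereocentre that bears the methylthio group and one hydrogen, C7 is a ring methylene, C6 bears the methyl group, and C3 bears the cyano group.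

Barriers from the separated molecules, in electronic energy, in the gas phase, on geometries optimised at B3LYP-D3(BJ)/def2-SVP. +0.2 kcal/mol: by so much this step's barrier moves from M06-2X/def2-TZVP, 18.3 kcal/mol, to ωB97M-V/def2-TZVP, 18.5 kcal/mol. Over 78 steps of the class, computed alike, that change has a median of +0.1 kcal/mol; its middle eight tenths run from -0.5 kcal/mol to +0.7 kcal/mol: this step lies inside that span. Between M06-2X/def2-TZVP and ωB97M-V/def2-TZVP the class's median move is small, +0.1 kcal/mol: on a next step of this class computed alike it is the allowance that counts: 0.6 kcal/mol around the barrier at M06-2X/def2-TZVP with the median added, as in eight of ten or more of these steps. On this step itself 18.3 kcal/mol with the median added gives 18.4 kcal/mol, 0.1 kcal/mol from the 18.5 kcal/mol at ωB97M-V/def2-TZVP: within that allowance.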